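`O=[S:10]1(=O)[CH2:6][CH:3]=[CH:5][CH:4]=[C:9](Cl)[CH2:2]1`

The bonds that have to break are C6-S10 and C2-S10, the two ring bonds of S10, in the reaction `O=[S:10]1(=O)[CH2:6][CH:3]=[CH:5][CH:4]=[C:9](Cl)[CH2:2]1>>O=[S:10]=O.Cl[C:9](/[CH:4]=[CH:5]\[CH:3]=[CH2:6])=[CH2:2]`. The step drawn here, read from left to right, is a cheletropic loss of sulfur dioxide from a 2,7-dihydrothiepine 1,1-dioxide to a hexa-1,3,5-triene whose middle double bond is cis along the chain. The reactant is a seven-membered ring made up of S10 and six carbon atoms, in the sequence S10, C6, C3, C5, C4, C9, C2. S10 carries two doubly bonded oxygen atoms, and its two ring neighbours, C6 and C2, are methylene carbons with two hydrogens each. These two methylene carbons differ in their neighbours: C6 is bonded to C3, which bears one hydrogen, and C2 is bonded to C9, which bears the chlorine. Between C6 and C2 the ring holds a conjugated pair of double bonds, C3-C5 and C4-C9, joined by the single bond C5-C4. In the products S10 stands free with its two oxygen atoms as sulfur dioxide, and the six carbon atoms form an open chain with C6 and C2 as its two methylene ends. C6-C3 rises to a double bond, C5-C4 rises to a double bond and C9-C2 rises to a double bond, while C3-C5 and C4-C9 each drop to a single bond. Measured from the reactant at its lowest located minimum, the two barriers share one level, B3LYP-D3(BJ)/def2-SVP, which also gave geometries and harmonic frequencies; the gas counts as ideal, 1 atm, 298.15 K; in this class one molecule passes through the saddle point. The Gibbs free energy of activation is the electronic barrier plus the changes in zero-point energy and thermal enthalpy, plus the entropy term, which is minus the temperature times the change in entropy. In free energy the barrier of this step reads 15.7 kcal/mol, in electronic energy 19.6 kcal/mol: they differ by the correction, -3.9 kcal/mol. A lone molecule gives up neither its translation nor much of its rotation on the way up, so the entropy term stays small: -1.8 kcal/mol. -4.0 kcal/mol is the median correction over 109 of the class's steps, and -4.7 kcal/mol to -3.1 kcal/mol holds four in five of them; the step told here lies inside that range. The rule to carry over: electronic barrier less 4.0 kcal/mol gives the barrier in free energy, within 0.9 kcal/mol for at least four in five counted steps. Applied here the rule yields 15.6 kcal/mol, the calculation 15.7 kcal/mol; that leaves 0.1 kcal/mol, which is inside the margin. With the geometries unchanged, a better level, ωB97M-V/def2-TZVP, gives this step an electronic barrier of 36.2 kcal/mol.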